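`C[O:7][c:2]1cc(OC)c[cH:9][c:4]1-[c:8]1[c:6](oc2ccc(cc2[c:10]1[OH:3])C)=[O:1]`

A: Start with what flanks the bond C8-C4. On one side lies a lactone ring fused to a benzene ring that carries a methyl group; on the other lies a benzene ring with methoxy groups. Here it is: `C[O:7][c:2]1cc(OC)c[cH:9][c:4]1-[c:8]1[c:6](oc2ccc(cc2[c:10]1[OH:3])C)=[O:1]`

B: Of the four atoms beside the axis, C10 bears a hydroxy group, C6 bears a carbonyl oxygen, C2 bears a methoxy group and C9 bears a hydrogen A second methoxy group sits on the far side of that benzene ring, opposite C4, and the methyl group lies out on the fused ring, well away from the axis.

A: Does anything happen to the bonds?

B: No bond forms or breaks: this is a rotation around the bond that joins two aromatic rings, through the plane.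

A: Where do the figures come from?

B: The origin of structures and energies is a neural network potential, OrbMol v2.

A: The drawing gives no shape. Which atoms pass which?

B: In the flat form C10 lines up with C9, and C6 with C2

A: How far do the ring planes turn on the way?

B: The angle between the two ring planes is about 65° before the turn, 13° at the saddle point and about 65° after the turn. The torsion angle C10-C8-C4-C2 measures 168° at the transition state.

A: What happens at the axis itself, in the bond and in the angle beside it?

B: C8-C4 goes from 1.48 Å through 1.50 Å in the transition structure to 1.48 Å. The angle C10-C8-C4 reads 124° at the saddle point, against 123° before the turn and 123° after the turn.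

A: And how tight do the neighbours get as they pass each other?

B: Where C10 passes C9, the nearest approach is O3···H9 at 2.06 Å. At the transition state, where C6 meets C2, O1···O7 is down to 2.51 Å.

A: How high does the barrier lie, and where does the turn end?

B: Barriers count from the first minimum, in gas-phase electronic energy. The path crosses a saddle point 19.9 kcal/mol above the start. The path started from a single initial conformer. The end lies at 0.0 kcal/mol against the start, which counts as level.

A: What stands behind those energies?

B: The potential stands in for ωB97M-V with def2-TZVPD.

A: Do they cover both ways of turning the rings past each other?

B: Only this passage was computed, not the one that brings C10 past C2.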